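`[C@H]12[C@@](C)([C@@H](O)CC2)CC=C(c2c([c:2]c(c(F)c2)OC[CH:1]=[CH2:3])F)C1`

C1-C2 has to be made, and nothing has to be broken outright in `[C@H]12[C@@](C)([C@@H](O)CC2)CC=C(c2c([c:2]c(c(F)c2)OC[CH:1]=[CH2:3])F)C1>>[C@H:1]1([c:2]2c(OC1)c(F)cc(C1C[C@@H]3[C@@]([C@H](CC3)O)(CC=1)C)c2F)[CH2:3]`. C3-C1 turns into a single bond, and in the product C3 is a methylene end that carries the unpaired electron. Which groups sit on the reacting atoms? C2 is an aromatic carbon with no hydrogen, flanked by the carbon that bears the oxygen and a carbon that bears a fluorine. C1 is the inner alkene carbon, joined through a methylene group to that oxygen, and C3 is the terminal carbon of the alkene. The fused bicyclic alcohol attached to the aromatic ring holds no reacting atom. In kind, the step is a closure of a five-membered ring by an aryl radical on an allyl group.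

What has to be known about the transition state? How close are C1 and C2 there, and has C3-C1 kept the length it has in the reactant? In the reactant, the double bond shows a C3-C1 separation of 1.32 Å at the path's start. The transition state has C1-C2 of length 2.35 Å in the transition state and a C3-C1 distance of 1.34 Å at the transition state. The product has a C1-C2 length of 1.52 Å at the product end of the path and a C3-C1 distance of 1.48 Å at the path's product end.

Distances give no energy. How high is the climb, and where does the product lie against the reactant? For the energies, the measure is gas-phase free energy (Grimme's treatment of low modes, 298 K, 1 atm), from the minimum at the start of the path. The neural network potential OrbMol v2 supplied the energies and coordinates. This step has a barrier that comes to 1.8 kcal/mol. It carries a reaction energy of -34.5 kcal/mol from start to end of the path. The barrier belongs to one initial conformer. The potential imitates ωB97M-V with def2-TZVPD.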